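`C1CC1[N+:3](=[CH2:7])[O-:5].N#CC[CH:9]=[CH2:2]`

Today we look at one position, the group on N3, and at the five groups tried there: cyclopropyl, ethyl, phenyl, (methoxycarbonyl)methyl and allyl. You can see them in the five starting molecules, `C=[N+]([O-])C1CC1`, `C=[N+]([O-])CC`, `C=[N+]([O-])c1ccccc1`, `C=[N+]([O-])CC(=O)OC` and `C=CC[N+](=C)[O-]`. Each one meets the same partner, `C=CCC#N`. Here is the cyclopropyl case with its reacting atoms numbered: `C1CC1[N+:3](=[CH2:7])[O-:5].N#CC[CH:9]=[CH2:2]>>N#CC[C@H:9]1[O:5][N:3](C2CC2)[CH2:7][CH2:2]1`.

What do all five share? Start with the drawing. C7 carries a double bond to N3, and N3 also carries O5, with a formal plus on N3 and a formal minus on O5. In the partner, C9 and C2 are joined by a double bond. C2 is a methylene end, as is C7, and C9 carries the short arm with the cyano group.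

Now follow the arrow. Two bonds form: C7-C2 and O5-C9. C7-N3 drops to a single bond, and C2-C9 drops to a single bond. The product holds N3, O5, C9, C2 and C7 in one five-membered ring. At the transition state the reacting atoms form a ring of five atoms in every member, and the same atoms take up the new bonds.

Where, then, does the variation sit? Directly on N3, which is a ring atom. The atom that differs in its surroundings is bonded to N3, and N3 is bonded to both C7 and O5. You can sort the members by that attached atom. In three of them it is a methylene carbon: ethyl continues with a methyl group, allyl with a carbon-carbon double bond, and (methoxycarbonyl)methyl with an ester group. In the other two it is a ring carbon: cyclopropyl puts a three-membered ring on N3, and phenyl a six-membered ring.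

That leaves you two open questions. How high is each barrier? And which other quantity changes from member to member along with it?

You need one convention for the energies: barriers are counted from the separated molecules; unless something else is named they are given in electronic energy, in the gas phase, at ωB97M-V/def2-TZVP//B3LYP-D3(BJ)/def2-SVP. For these five additions, in rising order of the barrier in electronic energy above the separated molecules at ωB97M-V/def2-TZVP//B3LYP-D3(BJ)/def2-SVP in the gas phase: the phenyl member, 8.8 kcal/mol, and the (methoxycarbonyl)methyl member, 9.0 kcal/mol, and the allyl member, 9.6 kcal/mol, about the same; the ethyl member, 11.4 kcal/mol; the cyclopropyl member, 13.9 kcal/mol. The series covers a range of 5.1 kcal/mol between the lowest and the highest value of the barrier in electronic energy above the separated molecules at ωB97M-V/def2-TZVP//B3LYP-D3(BJ)/def2-SVP in the gas phase in the series.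

Now turn to the transition states, and take one quantity at a time. You need one more convention here: by bond order is meant the Wiberg bond order in the IAO basis, by charge the IAO charge, at B3LYP-D3(BJ)/def2-SVP. Where on the path does the saddle point lie? In the calculation, the transition state is early in all five members.

How long is the new bond O5-C9 at that point? In the optimised structures, in rising order of the length of O5-C9 at the transition state: the cyclopropyl member, 2.12 Å, and the ethyl member, 2.13 Å, and the (methoxycarbonyl)methyl member, 2.14 Å, and the allyl member, 2.14 Å, about the same; the phenyl member, 2.19 Å.

How far have the new bonds come? Starting from the cyclopropyl case, the two forming bonds have made 40% of their change in bond order on average at the transition state of the cyclopropyl member, and the two forming bonds have made 39% of their change in bond order on average at the transition state of the ethyl member. Next, the two forming bonds have made 37% of their change in bond order on average at the transition state of the phenyl member, and the two forming bonds have made 39% of their change in bond order on average at the transition state of the (methoxycarbonyl)methyl member. The remaining case completes the set: the two forming bonds have made 40% of their change in bond order on average at the transition state of the allyl member.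

And how evenly do the two bonds change? The calculation has a synchronicity of 0.90 at the transition state of the cyclopropyl member, a synchronicity of 0.91 at the transition state of the ethyl member and a synchronicity of 0.88 at the transition state of the phenyl member. Alongside these stand a synchronicity of 0.89 at the transition state of the (methoxycarbonyl)methyl member and a synchronicity of 0.91 at the transition state of the allyl member.

One quantity remains, and it belongs to the whole step, from the two molecules to the finished ring. Closing the ring from `C=[N+]([O-])C1CC1` comes with a reaction energy of -37.2 kcal/mol in electronic energy between the separate, relaxed molecules of the two sides at ωB97M-V/def2-TZVP//B3LYP-D3(BJ)/def2-SVP in the gas phase for the cyclopropyl member. The route to `CCN1CC[C@@H](CC#N)O1` carries a reaction energy of -36.4 kcal/mol in electronic energy between the separate, relaxed molecules of the two sides at ωB97M-V/def2-TZVP//B3LYP-D3(BJ)/def2-SVP in the gas phase for the ethyl member. Starting from `C=[N+]([O-])c1ccccc1`, the calculation arrives at a reaction energy of -40.4 kcal/mol in electronic energy between the separate, relaxed molecules of the two sides at ωB97M-V/def2-TZVP//B3LYP-D3(BJ)/def2-SVP in the gas phase for the phenyl member. For `COC(=O)CN1CC[C@@H](CC#N)O1` you have a reaction energy of -39.9 kcal/mol in electronic energy between the separate, relaxed molecules of the two sides at ωB97M-V/def2-TZVP//B3LYP-D3(BJ)/def2-SVP in the gas phase for the (methoxycarbonyl)methyl member. Last, `C=CCN1CC[C@H](CC#N)O1` forms with a reaction energy of -39.0 kcal/mol in electronic energy between the separate, relaxed molecules of the two sides at ωB97M-V/def2-TZVP//B3LYP-D3(BJ)/def2-SVP in the gas phase for the allyl member.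

Does the reaction energy go along with the barrier here?

Among the five members, in every pair that differs in both, the lower barrier in electronic energy above the separated molecules at ωB97M-V/def2-TZVP//B3LYP-D3(BJ)/def2-SVP in the gas phase goes with the lower reaction energy between the separate, relaxed molecules of the two sides; in one further pair the barrier differs though the reaction energy does not. The members are compared by their endo transition states, and the exo ones are left out.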